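A: First sight: `C1CC([C@@H]2C[C@@H:7]3[N:4]=[N:5][C@H:1]2[CH:6]=[N:8]3)C1>>C1CC([C@@H]2C[CH:7]=[N:8][CH:6]=[CH:1]2)C1.[N:5]#[N:4]`. The forecaster thought at once of the azo bridge as the part that should leave as dinitrogen.

B: The step drawn here, read from left to right, is a retro-Diels-Alder loss of dinitrogen from the bicyclic adduct of an azine and an alkene. What can be read off the structures themselves?

A: C1 and C7 are the bridgeheads of the bicycle. N5 and N4 form the azo bridge, C6 and N8 form the imine bridge, and the third bridge is saturated and carries the cyclobutyl group. C1 is bonded to C6, the carbon end of the imine, and C7 is bonded to N8, its nitrogen end. C1-N5 and N4-C7 break. As drawn, N5-N4 rises to a triple bond, C1-C6 and C7-N8 each rise to a double bond, and N8-C6 drops to a single bond. The product keeps one six-membered ring, which holds a single nitrogen atom.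

B: What did the forecaster make of the energy?

A: The forecaster reasoned that the pull should come from turning the azo double bond into the triple bond of dinitrogen and from opening the bicycle.

B: Does the new ring add to that pull?

A: The forecaster reasoned that this ring should offer no special reward of its own, so the pull should stay moderate. It expected a barrier like those of simple bicyclic azo compounds.

B: And the geometry at the saddle point?

A: The forecaster expected both carbon-nitrogen bonds to stretch well beyond a normal single bond and to stop short of complete separation.

B: Where on the path would that put the transition state?

A: The forecaster concluded that such stretching and the moderate pull would place it midway between the two ends.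

B: Then the calculation. How high is the step?

A: What follows is electronic energy at ωB97M-V/def2-TZVP on geometries from B3LYP-D3(BJ)/def2-SVP in the gas phase, with each barrier counted from the minimum at the reactant end of the path, wherever nothing else is named. For the loss of dinitrogen from this bicycle, the calculation gives a 12.0 kcal/mol barrier in electronic energy above the minimum at the reactant end of the path at ωB97M-V/def2-TZVP//B3LYP-D3(BJ)/def2-SVP in the gas phase. The blind forecast of 33.0 kcal/mol for the barrier in electronic energy above the minimum at the reactant end of the path at ωB97M-V/def2-TZVP//B3LYP-D3(BJ)/def2-SVP in the gas phase turned out 21.0 kcal/mol too high.

B: What lies at the far end?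

A: The computed step closes with a reaction energy of -34.6 kcal/mol in electronic energy between the minima at the two ends of the path at ωB97M-V/def2-TZVP//B3LYP-D3(BJ)/def2-SVP in the gas phase.

B: Now the bonds themselves. What happens to C1-N5 on the way to the saddle point?

A: The optimised structures have a C1-N5 distance of 1.51 Å at the reactant end of the path and a C1-N5 distance of 1.86 Å at the transition state. The forecast of 2.05 Å for C1-N5 turned out 0.19 Å too long.

B: And N4-C7?

A: Its two computed values are an N4-C7 distance of 1.51 Å at the reactant end of the path and an N4-C7 distance of 1.81 Å at the transition state. The forecast of 2.15 Å for N4-C7 turned out 0.34 Å too long. C1-N5 at the transition state, 1.86 Å, is longer than N4-C7, 1.81 Å.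

B: What does the motion across the saddle look like?

A: The saddle point carries a single imaginary frequency of 515i cm-1. Of the stretching of the two breaking bonds in the imaginary mode, C1-N5 makes up 53%, and of the stretching of the two breaking bonds in the imaginary mode, N4-C7 makes up 47%. The path runs in one stage, and along the path C1-N5 and N4-C7 change together.

B: And the electron distribution?

A: The charges are IAO charges and the bond orders are of Wiberg's kind, in the IAO basis, at B3LYP-D3(BJ)/def2-SVP. Across the breaking bonds, the bond order of C1-N5 at the transition state, 0.55, and that of N4-C7, 0.58, are about the same. The azo unit stands at an N5-N4 bond order of 2.34 at the transition state. Around the ring, the saddle point has a C1-C6 bond order of 1.26, a C7-N8 bond order of 1.28 and an N8-C6 bond order of 1.57. The nitrogen atoms carry -0.11 e on N5 at the reactant end of the path and -0.07 e on N5 at the transition state. The partner atom shows -0.11 e on N4 at the reactant end of the path and -0.07 e on N4 at the transition state.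

B: How far along is each breaking bond?

A: C1-N5 stands at 41% of its change in bond order, and N4-C7 stands at 38% of its change in bond order. On average the two breaking bonds stand at 40% of their change in bond order. The structure has a synchronicity of 0.96 at the transition state. C1-N5 and N4-C7 are about equally far along at the transition state. The blind forecast that the transition state would be central does not hold: the saddle point is early.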